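`c1ccc([C:2]#[N+:8][S-:6])cc1.COC(=O)CC[C:3]#[CH:1]>>COC(=O)CC[c:3]1[c:2](-c2ccccc2)[n:8][s:6][cH:1]1`

`c1ccc([C:2]#[N+:8][S-:6])cc1.COC(=O)OC[C:3]#[CH:1]>>COC(=O)OC[c:3]1[c:2](-c2ccccc2)[n:8][s:6][cH:1]1`

The two reactions shown share their class: either one, taken from left to right as drawn, is a 1,3-dipolar cycloaddition of a nitrile sulfide to an alkyne.

One atom separates the two structures: in the side chain of the alkyne, the (methoxycarbonyl)methyl member has a methylene carbon where the methoxycarbonyloxy member has an oxygen. The left-hand side of each reaction is two separate molecules. One is the nitrile sulfide, the same in both members: a phenyl ring on C2, then a triple bond C2-N8, then S6 at the end, with N8 drawn positive and S6 negative. The other is a terminal alkyne with a triple bond C3-C1, the hydrogen on C1 and the side chain on C3.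

The right-hand side of each reaction is one molecule, with a five-membered ring of C1, C3, C2, N8 and S6. Two new bonds close that ring: C2-C3 forms and S6-C1 forms. The formal charges on N8 and S6 are gone. C2-N8 and C3-C1 are triple on the left and ring bonds on the right, so no pair of atoms bonded on the left stands apart on the right.

The changed group sits further off, on both sides of each reaction. A methylene stands on C3, and the (methoxycarbonyl)methyl or methoxycarbonyloxy group hangs on that methylene, one atom away from C3.

At neither level is a structure relaxed again: reactants and products stand as optimised at B3LYP-D3(BJ)/def2-SVP; two reaction energies within 1.0 kcal/mol of each other are too close to call; otherwise the more negative one is named as the lower; both reaction energies are defined alike: the difference between the separate, relaxed molecules of the two sides, with the left-hand side subtracted; the reaction energies compared are electronic ones, for the gas phase.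

Taken at M06-2X/def2-TZVP, the reaction energy is -77.0 kcal/mol in the (methoxycarbonyl)methyl member's case and -82.6 kcal/mol in the methoxycarbonyloxy member's: a difference of 5.6 kcal/mol, and the methoxycarbonyloxy member lies lower.

The (methoxycarbonyl)methyl member has a reaction energy of -84.6 kcal/mol at ωB97M-V/def2-TZVP, the methoxycarbonyloxy member one of -89.5 kcal/mol, so that the methoxycarbonyloxy member lies 4.9 kcal/mol lower.

The methoxycarbonyloxy member's reaction energy less the (methoxycarbonyl)methyl member's equals the energy of an exchange on paper, in which the methoxycarbonyloxy member's reaction runs forwards and the (methoxycarbonyl)methyl member's backwards.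

As the level changes, the (methoxycarbonyl)methyl member's reaction energy shifts by -7.6 kcal/mol, the methoxycarbonyloxy member's by -6.9 kcal/mol; the difference reads -5.6 kcal/mol at M06-2X/def2-TZVP and -4.9 kcal/mol at ωB97M-V/def2-TZVP and so changes by 0.7 kcal/mol.

From 325 reactions of this class 434 pairs were formed and counted: by size, reaction energies shift by 7.1 kcal/mol in the median and differences change by 0.2 kcal/mol; eight in ten differences change by no more than 0.6 kcal/mol; 235 pairs can be ranked at M06-2X/def2-TZVP, and at ωB97M-V/def2-TZVP the ranking is unchanged in 222, reversed in none and lost, as too close, in 13; the pairs counted for the class include this pair.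

For a pair of the class that was not counted, the difference at M06-2X/def2-TZVP is kept as the estimate at ωB97M-V/def2-TZVP, with 0.6 kcal/mol either way covering eight cases out of ten; the ranking is kept in 222 of 235 ranked pairs; for a single reaction energy the median shift is 7.1 kcal/mol: at least twice a difference's 0.2 kcal/mol; agreement between the two settings is counted; the accuracy of either level is a separate matter.

This pair: a change of 0.7 kcal/mol in the difference, outside the 0.6 kcal/mol that covers eight pairs in ten; the ranking is the same both times: the methoxycarbonyloxy member lies lower at M06-2X/def2-TZVP and at ωB97M-V/def2-TZVP.

How often such an estimate holds was counted on some computed cases of the class; for further cases it may hold less often.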